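Before any numbers, I look at what hangs on the reacting carbons. In `[CH2:3]=[CH:2][C:5](=[CH2:8])Cl` the chlorine sits on C5, an inner carbon of the diene, with the methylene end C8 attached to it; C2, the other inner carbon, carries a hydrogen and the methylene end C3. In `[CH2:9]=[C:6](F)C=O` the fluorine and the formyl group both sit on C6, and C9 is a methylene end carrying neither. Drawn with labels, the reaction is `Cl[C:5]([CH:2]=[CH2:3])=[CH2:8].O=C[C:6](F)=[CH2:9]>>O=C[C@:6]1(F)[CH2:3][CH:2]=[C:5](Cl)[CH2:8][CH2:9]1`. As drawn, from left to right, this step is a Diels-Alder reaction. C3-C6 and C8-C9 are the two new bonds, and a six-membered ring closes with fluorine and formyl on C6 and chlorine on C5. C2-C5 rises to a double bond, while C3-C2, C5-C8 and C6-C9 each drops to a single bond. The transition state in the calculation is endo, with formyl as the reference group, and s-cis.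

How high is the pass between these two molecules? And which figure do I write down, given that one saddle point can be quoted in several kinds of energy?

For what comes now, energies are given in electronic energy at ωB97M-V/def2-TZVP//B3LYP-D3(BJ)/def2-SVP in the gas phase and a barrier is counted from the separated molecules, unless something else is named. The step carries a 17.4 kcal/mol barrier in electronic energy above the separated molecules at ωB97M-V/def2-TZVP//B3LYP-D3(BJ)/def2-SVP in the gas phase. Zero-point energy comes in next: the barrier, counted from the separated molecules, rises by 1.5 kcal/mol when electronic energy with zero-point energy takes the place of electronic energy at B3LYP-D3(BJ)/def2-SVP in the gas phase. With enthalpy the step shows an 18.3 kcal/mol barrier in enthalpy above the separated molecules at ωB97M-V/def2-TZVP//B3LYP-D3(BJ)/def2-SVP in the gas phase. Free energy brings a 31.8 kcal/mol barrier in free energy (harmonic, 1 atm) above the separated molecules at ωB97M-V/def2-TZVP//B3LYP-D3(BJ)/def2-SVP in the gas phase.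

The treatment of low modes after Grimme gives each vibration an entropy between that of a harmonic oscillator and that of a free rotor, closer to the rotor the softer the vibration, and leaves zero-point energy and enthalpy harmonic. With that treatment the step stands at a 32.3 kcal/mol barrier in free energy (low modes after Grimme, 1 atm) above the separated molecules at ωB97M-V/def2-TZVP//B3LYP-D3(BJ)/def2-SVP in the gas phase.

The standard state is the last thing to change. The harmonic treatment then carries a 29.9 kcal/mol barrier in free energy (harmonic, 1 M) above the separated molecules at ωB97M-V/def2-TZVP//B3LYP-D3(BJ)/def2-SVP in the gas phase. The treatment of low modes carries a 30.4 kcal/mol barrier in free energy (low modes after Grimme, 1 M) above the separated molecules at ωB97M-V/def2-TZVP//B3LYP-D3(BJ)/def2-SVP in the gas phase.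

Where does the step lead?

The step has a reaction energy that comes to -48.9 kcal/mol in electronic energy between the minima at the two ends of the path at ωB97M-V/def2-TZVP//B3LYP-D3(BJ)/def2-SVP in the gas phase. The calculation gives a reaction energy that comes to -45.1 kcal/mol in electronic energy between the minima at the two ends of the path at B3LYP-D3(BJ)/def2-SVP in the gas phase.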